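Look at the reacting atoms before anything else, and ask what sits on them. In `C=C[CH2:5][Cl:1]` you find C5 carrying Cl1 and two hydrogens, with a vinyl group right next to it. In `C[S:8]CCOC(C)=O` you find S8 carrying a methyl group and a two-carbon chain, and that chain ends in the oxygen of an ester group. Here is the step as drawn: `CC(=O)OCC[S:8]C.C=C[CH2:5][Cl:1]>>C=C[CH2:5][S@@+:8](C)CCOC(C)=O.[Cl-:1]`. The step drawn here, read from left to right, is a bimolecular alkylation of a sulfide by an alkyl halide to a sulfonium salt. Which bonds have to change? S8-C5 forms and C5-Cl1 breaks. Both partners on the left carry no formal charge, while the right side shows a formal plus charge on S8 beside a chloride ion.

So what should you expect from the structures alone? The forecaster reasoned that the vinyl group next to C5 would lower the barrier. It thought that the ester group would dull the sulfur only a little at its distance. It argued that a soft sulfur would suit a soft allylic carbon. The forecaster reasoned that the loss of Cl1 would run ahead of the bonding to S8, because chloride would be a good leaving group and the allylic position would let C5 shed it early. It pictured a roughly trigonal C5 near the middle of the path. It expected a single concerted passage with one saddle point and no intermediate.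

Now turn to the calculation. In what follows, the level is B3LYP-D3(BJ)/ma-def2-SVP (with p functions on hydrogen) in a conductor-like polarizable continuum model of acetonitrile and the energies are given in electronic energy, unless something else is named; a barrier is counted from the complex of the two partners; the geometries were optimised in that medium too. Bond orders are Wiberg bond orders in the IAO basis.

Keep your eye on S8 and Cl1 around C5: at 24% of the stretch of the path in which the bonds change the electronic energy at B3LYP-D3(BJ)/ma-def2-SVP (with p functions on hydrogen) in a conductor-like polarizable continuum model of acetonitrile is 8.9 kcal/mol above the complex of the two partners, with S8-C5 at 2.86 Å (bond order 0.12), C5-Cl1 at 2.22 Å (0.61).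

Where does the transition state lie? The transition state lies at 46% of the stretch of the path in which the bonds change. How far have the bonds come there? The blind forecast that the transition state would be central holds: judged by how far the bond changes have come at the transition state, 47% on average (under 40% early, over 60% late), the transition state is central; the per cent of the stretch says where it lies on the way, which is another measure.

How high is the climb? The calculation gives a barrier in electronic energy above the complex of the two partners at ωB97M-V/def2-TZVP//B3LYP-D3(BJ)/ma-def2-SVP (with p functions on hydrogen) in a conductor-like polarizable continuum model of acetonitrile that comes to 21.5 kcal/mol. The path's own profile has a barrier in electronic energy above the complex of the two partners at B3LYP-D3(BJ)/ma-def2-SVP (with p functions on hydrogen) in a conductor-like polarizable continuum model of acetonitrile that comes to 11.2 kcal/mol. The blind forecast of 22.0 kcal/mol for the barrier in electronic energy above the complex of the two partners at B3LYP-D3(BJ)/ma-def2-SVP (with p functions on hydrogen) in a conductor-like polarizable continuum model of acetonitrile lies 10.8 kcal/mol over the calculated value.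

Do the two bonds change together or one after the other? The blind forecast that C5-Cl1 would change before S8-C5 along the path holds: along the path S8-C5 lags behind C5-Cl1. C5-Cl1 reaches half of its change at 36% of the stretch of the path in which the bonds change, and S8-C5 reaches half of its change at 62% of that stretch.

And how many stages does the passage have? The blind forecast that the path would run in one stage holds: along the path the bonds change in one stage.

Back to S8 and Cl1 around C5: at 76% of the stretch of the path in which the bonds change the electronic energy at B3LYP-D3(BJ)/ma-def2-SVP (with p functions on hydrogen) in a conductor-like polarizable continuum model of acetonitrile is 6.9 kcal/mol above the complex of the two partners, with S8-C5 at 2.27 Å (bond order 0.63), C5-Cl1 at 2.83 Å (0.10).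

At 76% of that stretch the path is not yet at its end: the energy there lies 15.6 kcal/mol above the minimum at the product end of the path. The calculation closes with a -8.7 kcal/mol reaction energy in electronic energy between the minima at the two ends of the path at B3LYP-D3(BJ)/ma-def2-SVP (with p functions on hydrogen) in a conductor-like polarizable continuum model of acetonitrile.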